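`C/[N:6]=[C:1](C)/[N:3]=[CH:5]/C`

One bond has to be made here: C5-N6 forms, and nothing is cut outright. The starting material is the open chain `C/[N:6]=[C:1](C)/[N:3]=[CH:5]/C`, where N6 is doubly bonded to C1, C1 is singly bonded to N3, and N3 is doubly bonded to C5. N6 carries a methyl group, and C1 and C5 each carry one as well. When the two ends of the chain meet, the remaining bonds are redrawn. C5-N3 drops to a single bond. C1-N3 rises to a double bond. C1-N6 drops to a single bond. The product is `C[N:6]1[CH:5](C)[N:3]=[C:1]1C`, a ring made of C1, N3, C5 and N6, with one double bond left inside it.

At the saddle point the reacting atoms form a ring of four atoms. All geometries, saddle point and both minima, were optimised at B3LYP-D3(BJ)/def2-SVP in the gas phase. How high is the climb to this closure? What does the ring cost against the open chain? And how does the answer depend on the level named beside it?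

A word on bookkeeping comes before any energy: barriers are counted from the minimum at the reactant end of the path; unless something else is named they are given in electronic energy, in the gas phase, at B3LYP-D3(BJ)/def2-SVP. The calculation finds a 31.8 kcal/mol barrier in electronic energy above the minimum at the reactant end of the path at B3LYP-D3(BJ)/def2-SVP in the gas phase. For the closed product it returns an 8.4 kcal/mol reaction energy in electronic energy between the minima at the two ends of the path at B3LYP-D3(BJ)/def2-SVP in the gas phase.

The other levels are single points on those same structures. I begin with the one whose name is that of the geometry's own level minus the dispersion term, which gives a 31.8 kcal/mol barrier in electronic energy above the minimum at the reactant end of the path at B3LYP/def2-SVP//B3LYP-D3(BJ)/def2-SVP in the gas phase. As for the shift, set against B3LYP-D3(BJ)/def2-SVP, B3LYP/def2-SVP//B3LYP-D3(BJ)/def2-SVP moves the barrier, counted from the minimum at the reactant end of the path, by 0.0 kcal/mol, which counts as about the same, both in electronic energy in the gas phase. The ring closure comes out there with an 8.7 kcal/mol reaction energy in electronic energy between the minima at the two ends of the path at B3LYP/def2-SVP//B3LYP-D3(BJ)/def2-SVP in the gas phase.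

Next come the two levels with the other basis set. One of them yields a 33.8 kcal/mol barrier in electronic energy above the minimum at the reactant end of the path at M06-2X/def2-TZVP//B3LYP-D3(BJ)/def2-SVP in the gas phase. Here set against B3LYP-D3(BJ)/def2-SVP, M06-2X/def2-TZVP//B3LYP-D3(BJ)/def2-SVP raises the barrier, counted from the minimum at the reactant end of the path, by 2.0 kcal/mol, both in electronic energy in the gas phase. Its value for the closure is a 7.0 kcal/mol reaction energy in electronic energy between the minima at the two ends of the path at M06-2X/def2-TZVP//B3LYP-D3(BJ)/def2-SVP in the gas phase.

The remaining level has a 32.0 kcal/mol barrier in electronic energy above the minimum at the reactant end of the path at ωB97M-V/def2-TZVP//B3LYP-D3(BJ)/def2-SVP in the gas phase. Across the step it finds a 6.2 kcal/mol reaction energy in electronic energy between the minima at the two ends of the path at ωB97M-V/def2-TZVP//B3LYP-D3(BJ)/def2-SVP in the gas phase. On the shift, set against B3LYP-D3(BJ)/def2-SVP, ωB97M-V/def2-TZVP//B3LYP-D3(BJ)/def2-SVP moves the barrier, counted from the minimum at the reactant end of the path, by 0.2 kcal/mol, which counts as about the same, both in electronic energy in the gas phase.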